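Which bonds have to be made and broken, and between which labelled atoms, in `C[C:4]#[N+:3][CH2-:1].C/[CH:2]=[CH:7]/C=O>>C[C:4]1=[N:3][CH2:1][C@@H:7](C=O)[C@@H:2]1C`? The step drawn here, read from left to right, is a 1,3-dipolar cycloaddition of a nitrile ylide to an alkene. C4-C2 and C1-C7 are the new bonds, and no two atoms lose their bond: C2-C7 drops to a single bond, and the carbon-nitrogen triple bond of the ylide is drawn as a double bond on the product side. Two molecules stand on the left. The nitrile ylide `[CH2-:1][N+:3]#[C:4]C` carries a formal negative charge on its methylene end C1 and a formal positive charge on N3, and a methyl group sits on C4. The alkene `C/[CH:2]=[CH:7]/C=O` is drawn trans, with a methyl group on C2 and the aldehyde group on C7. One molecule stands on the right: `C[C:4]1=[N:3][CH2:1][C@@H:7](C=O)[C@@H:2]1C`, a neutral cyclic imine with a five-membered ring. As drawn, C2 and C7 are its two stereocentres, and each keeps one hydrogen. In this class two molecules become one; energies, geometries and harmonic frequencies alike come from B3LYP-D3(BJ)/def2-SVP, gas phase; the two reaction energies told here are taken between the separate, relaxed molecules of the two sides, as the product side's energy less the reactant side's; 298.15 K, every species an ideal gas at 1 atm. In electronic energy the reaction energy is -66.7 kcal/mol, in free energy -47.7 kcal/mol: this step's correction comes to +19.0 kcal/mol. +14.7 kcal/mol is the entropy term by itself: two freely moving molecules have become one, which trades translation and rotation for vibration; the rest of the correction, +4.3 kcal/mol, is zero-point energy and thermal enthalpy. Class aside, over 22,021 computed steps in which two molecules become one, none larger than 28 non-hydrogen atoms, the correction has a median of +18.1 kcal/mol, and four in five lie between +16.1 kcal/mol and +19.7 kcal/mol; for a similar step of a class not counted here: add 18.1 kcal/mol to its electronic reaction energy; margin 2.0 kcal/mol. That margin comes from the classes counted, most of them cycloadditions, and does not hold for every class: many steps that join two molecules add only about 15 kcal/mol. Narrowed to this class (262 counted steps) the median correction is +19.4 kcal/mol and four in five fall between +18.3 kcal/mol and +20.3 kcal/mol; this step's own correction lies inside that range. Knowing the class sharpens the estimate: add 19.4 kcal/mol to the electronic reaction energy of a further step to reach the one in free energy, margin 1.1 kcal/mol (how far that range reaches from its median); it is the correction's spread that the margin measures: how accurate the reaction energy is at this level is another matter. For this step the coarser estimate is -48.6 kcal/mol, the computed value -47.7 kcal/mol: 0.9 kcal/mol away, inside the coarser rule's margin of 2.0 kcal/mol. With the class's median instead, -66.7 kcal/mol plus 19.4 kcal/mol makes -47.3 kcal/mol, 0.4 kcal/mol away from the computed -47.7 kcal/mol, inside the class's margin of 1.1 kcal/mol; of the two the class's rule lands nearer. On the same geometries the more reliable ωB97M-V/def2-TZVP gives this step an electronic reaction energy of -73.9 kcal/mol.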